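Put a trifluoromethyl group on the carbon of a nitrile oxide, right where the imine nitrogen has to bond: what happens to the barrier, and to the way the ring closes?

Start with the plain case, the hydrogen member, drawn as `[CH:6]#[N+:7][O-:4].C[N:8]=[CH2:2]>>C[N:8]1[CH:6]=[N:7][O:4][CH2:2]1`. The nitrile oxide `[CH:6]#[N+:7][O-:4]` is a short chain of C6, N7 and O4, with a formal plus on N7 and a formal minus on O4. The imine `[CH2:2]=[N:8]C` has a methyl group on N8 and a methylene end at C2. C6 joins N8 and O4 joins C2, so a five-membered ring closes, `C[N:8]1[CH:6]=[N:7][O:4][CH2:2]1`. As drawn, N8-C2 drops to a single bond and C6-N7 goes from triple to double.

In the trifluoromethyl member the nitrile oxide is `[O-:4][N+:7]#[C:6]C(F)(F)F`, the imine stays as it was, and the product is `C[N:8]1[CH2:2][O:4][N:7]=[C:6]1C(F)(F)F`. The new group stands directly on C6, an atom that gains a bond. O4, the other atom of the chain that gains a bond, lies two bonds away from C6, across N7. Three things are open. What happens to the barrier? Which of the two new bonds answers to the change, the one at C6, the one at O4, or both? And where does the step end?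

Take the barrier. What follows is electronic energy at ωB97M-V/def2-TZVP on geometries from B3LYP-D3(BJ)/def2-SVP in the gas phase, with each barrier counted from the separated molecules, wherever nothing else is named. Going from the hydrogen member to the trifluoromethyl member lowers the barrier in electronic energy above the separated molecules at ωB97M-V/def2-TZVP//B3LYP-D3(BJ)/def2-SVP in the gas phase by 4.8 kcal/mol, from 13.5 kcal/mol to 8.7 kcal/mol.

Now the two transition states, side by side. Bond orders are Wiberg bond orders in the IAO basis, at B3LYP-D3(BJ)/def2-SVP. The group stands on C6. The bond to look at now is C6-N8, the one formed at that very carbon. C6-N8 at the transition state of the hydrogen member, 2.01 Å, is longer than that bond at the transition state of the trifluoromethyl member, 1.97 Å. At the other end of the chain, the bond to check is O4-C2. O4-C2 at the transition state of the trifluoromethyl member, 2.83 Å, is longer than that bond at the transition state of the hydrogen member, 2.51 Å.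

How far have the two forming bonds got, counted over both? The mean share of their change in bond order that the two forming bonds have made at the transition state of the hydrogen member, 23%, and that at the transition state of the trifluoromethyl member, 20%, are about the same. Within the trifluoromethyl member, which one has come further? At the transition state of the trifluoromethyl member, O4-C2 is less advanced than C6-N8. How evenly do the two bonds share the work in each member? The synchronicity at the transition state of the trifluoromethyl member, 0.49, is smaller than that at the transition state of the hydrogen member, 0.69. Where on the path do these saddle points stand? The transition state is early in both members.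

At the end of the step stands the finished ring, and the reaction energy in electronic energy between the separate, relaxed molecules of the two sides at ωB97M-V/def2-TZVP//B3LYP-D3(BJ)/def2-SVP in the gas phase for the hydrogen member, -45.0 kcal/mol, is higher than that for the trifluoromethyl member, -50.5 kcal/mol. Beside the first pair of barriers goes a second pair: the barrier in electronic energy above the separated molecules at B3LYP-D3(BJ)/def2-SVP in the gas phase for the hydrogen member, 9.5 kcal/mol, is higher than that for the trifluoromethyl member, 4.0 kcal/mol.

And the O4-C2 distance at the transition state: how does it go with the barrier?

In this pair the lower barrier in electronic energy above the separated molecules at ωB97M-V/def2-TZVP//B3LYP-D3(BJ)/def2-SVP in the gas phase goes with the longer O4-C2 distance at the transition state.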